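Bonds first. I have `C=C[N:1]=[N+:3]=[N-:4]` and `CCC(=O)/[CH:9]=[CH:8]\C` in front of me. N1 and N4 sit at the two ends of the three-nitrogen chain, and each has to bond to a carbon. C8 and C9 are the two carbons of the double bond. C8 carries the methyl group. C9 carries the propanoyl group. N1 carries the vinyl group, and N4 carries nothing. No bond breaks outright. C8-C9 drops to a single bond. N1-N3 drops to a single bond. So I need two new bonds, and the labels allow two pairings.

I write one pairing with N1-C9 and N4-C8 as new bonds: `C=C[N:1]=[N+:3]=[N-:4].CCC(=O)/[CH:9]=[CH:8]\C>>C=C[N:1]1[N:3]=[N:4][C@H:8](C)[C@@H:9]1C(=O)CC`. The propanoyl-bearing carbon lands on the substituted nitrogen. I write the other with N1-C8 and N4-C9 as new bonds: `C=C[N:1]=[N+:3]=[N-:4].CCC(=O)/[CH:9]=[CH:8]\C>>C=C[N:1]1[N:3]=[N:4][C@H:9](C(=O)CC)[C@@H:8]1C`. Here the propanoyl-bearing carbon lands on the terminal nitrogen. Each product has a ring of five atoms: N1, N3, N4, C8 and C9. The vinyl group stays on N1 in both.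

Two things are open. What do the new bonds look like at each transition state? Which pairing has the lower barrier?

I take the N1-C9 pairing now. The five reacting atoms form a ring at its transition state, s-cis at the carbonyl group on C9. The optimised structure has lengths of 2.19 Å for N1-C9 and 1.99 Å for N4-C8 at the transition state of the propanoyl-bearing carbon at substituted nitrogen path. N1-C9 at the transition state of the propanoyl-bearing carbon at substituted nitrogen path, 2.19 Å, is longer than N4-C8, 1.99 Å. I want a scale as well as lengths. The bond orders are of Wiberg's kind, in the IAO basis, at B3LYP-D3(BJ)/def2-SVP. On average the two forming bonds stand at 39% of their change in bond order at the transition state of the propanoyl-bearing carbon at substituted nitrogen path.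

Now the N1-C8 pairing. Its five reacting atoms also form a ring at the transition state, again s-cis at the carbonyl group on C9. Here the structure shows lengths of 2.10 Å for N1-C8 and 2.20 Å for N4-C9 at the transition state of the propanoyl-bearing carbon at terminal nitrogen path. N4-C9 at the transition state of the propanoyl-bearing carbon at terminal nitrogen path, 2.20 Å, is longer than N1-C8, 2.10 Å. On average the two forming bonds stand at 35% of their change in bond order at the transition state of the propanoyl-bearing carbon at terminal nitrogen path.

Both transition states are in place, and I turn to heights. Unless something else is named, an energy here is an electronic energy at ωB97M-V/def2-TZVP on geometries from B3LYP-D3(BJ)/def2-SVP in the gas phase and a barrier is counted from the separated molecules. How high does each one stand? In the calculation, going from the propanoyl-bearing carbon at terminal nitrogen path to the propanoyl-bearing carbon at substituted nitrogen path raises the barrier in electronic energy above the separated molecules at ωB97M-V/def2-TZVP//B3LYP-D3(BJ)/def2-SVP in the gas phase by 2.8 kcal/mol, from 17.0 kcal/mol to 19.8 kcal/mol. The propanoyl-bearing carbon at terminal nitrogen path is favoured over the propanoyl-bearing carbon at substituted nitrogen path, of the paths computed.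

What sets the two transition states apart? I go one question at a time. Do the new bonds differ in overall progress? The mean share of their change in bond order that the two forming bonds have made at the transition state of the propanoyl-bearing carbon at terminal nitrogen path, 35%, and that at the transition state of the propanoyl-bearing carbon at substituted nitrogen path, 39%, are about the same. How evenly do the two new bonds form on each path? The synchronicity at the transition state of the propanoyl-bearing carbon at substituted nitrogen path, 0.81, is smaller than that at the transition state of the propanoyl-bearing carbon at terminal nitrogen path, 0.95. On the N1-C8 pairing I can ask about the pair directly. Are the two equal in progress? At the transition state of the propanoyl-bearing carbon at terminal nitrogen path, N1-C8 and N4-C9 are about equally far along. Where does each transition state stand between the reactants and the product? The transition state is early in both paths.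

I leave the transition states and look at the products. In one product C9 is bonded to N1, in the other to N4. The reaction energy in electronic energy between the separate, relaxed molecules of the two sides at ωB97M-V/def2-TZVP//B3LYP-D3(BJ)/def2-SVP in the gas phase on the propanoyl-bearing carbon at substituted nitrogen path, -33.4 kcal/mol, is lower than that on the propanoyl-bearing carbon at terminal nitrogen path, -31.4 kcal/mol. I close with the barriers from the method that gave the geometries. The barrier in electronic energy above the separated molecules at B3LYP-D3(BJ)/def2-SVP in the gas phase on the propanoyl-bearing carbon at substituted nitrogen path, 13.7 kcal/mol, is higher than that on the propanoyl-bearing carbon at terminal nitrogen path, 11.0 kcal/mol.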